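`Br[C:5]#[N+:2][O-:7].C/[N:1]=[CH:6]/CC(F)(F)F`

Bromine sits on C5 of `Br[C:5]#[N+:2][O-:7]`, the carbon at one end of the C5-N2 triple bond, and N2 carries O7, with the formal positive charge on N2 and the formal negative charge on O7. In `C/[N:1]=[CH:6]/CC(F)(F)F`, a methyl group sits on N1 of the N1-C6 double bond, while C6 bears one hydrogen and a methylene carrying the trifluoromethyl group. The product drawn for this pair is `C[N:1]1[C:5](Br)=[N:2][O:7][C@@H:6]1CC(F)(F)F`. As drawn, from left to right, this step is a 1,3-dipolar cycloaddition of a nitrile oxide to an imine. Two bonds form: C5-N1 joins the carbon of the nitrile oxide to the imine nitrogen, and O7-C6 joins the oxygen of the nitrile oxide to the imine carbon. N1-C6 drops to a single bond, and C5-N2, triple in the nitrile oxide, is a double bond in the product. The new ring has five atoms and carries no formal charges. In it, C5 bears bromine, N1 and N2, and C6 is a stereocentre, bonded to O7, N1, hydrogen and the methylene.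

Geometries from B3LYP-D3(BJ)/def2-SVP; on them electronic energies in the gas phase, barriers from the separated molecules. +2.2 kcal/mol: by so much this step's barrier moves from B3LYP-D3(BJ)/def2-SVP, 4.6 kcal/mol, to B3LYP-D3(BJ)/def2-TZVP, 6.8 kcal/mol. Its class, 72 steps computed alike, has a median of +3.1 kcal/mol for that change, with eight of ten from +2.1 kcal/mol to +4.1 kcal/mol: this step lies inside that span. Take the barrier at B3LYP-D3(BJ)/def2-SVP of a next step computed alike and add the median of its class; the barrier at B3LYP-D3(BJ)/def2-TZVP should lie within 1.0 kcal/mol of that: in the class itself that held for eight of ten or more of the steps. Two distances for this step: 2.2 kcal/mol between its barriers at B3LYP-D3(BJ)/def2-SVP and at B3LYP-D3(BJ)/def2-TZVP as they stand, 0.9 kcal/mol once the median is added (7.7 kcal/mol): the latter is within the allowance. This step is itself among the 72 steps counted.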